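How high is the barrier of this step? I write the reaction down: `N(C(c1c(C)nns1)=O)[CH2:2]c1nn(C)c2c1CCCC2.c12c(C(=O)[N:6](C1=O)[O:8])cccc2>>C1c2n(C)nc([CH:2]NC(c3c(nns3)C)=O)c2CCC1.[OH:8][N:6]1C(c2c(cccc2)C1=O)=O`

I read the left side. C2 is a methylene carbon. It carries H2, the amide nitrogen and a carbon of a pyrazole ring, and that pyrazole is fused to a six-membered carbon ring. The amide carbonyl stands on a five-membered ring with sulfur and two nitrogens. The partner is the phthalimide oxyl, with O8 on N6. N6 sits between two carbonyl carbons in a five-membered ring, fused to a benzene ring. On the right, the former H2 sits on O8 and C2 is a carbon radical. So C2-H2 breaks and H2-O8 forms. Read left to right, the step is a hydrogen atom transfer to the phthalimide N-oxyl radical.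

Two questions are open. Where does H2 sit between C2 and O8 in the transition structure? And what happens to N6-O8, drawn single on both sides?

I take H2. The optimised transition state has 1.27 Å for H2-O8 and 1.29 Å for C2-H2. For scale, the reactant side has a C2-H2 length of 1.09 Å at the reactant end of the path. The product side has an H2-O8 length of 0.97 Å at the path's end.

Now N6-O8. I line up its three pictures: an N6-O8 distance of 1.25 Å at the reactant end, an N6-O8 distance of 1.32 Å at the saddle point and an N6-O8 distance of 1.36 Å at the path's end.

I turn to the energy: counting starts at the complex of both partners, in gas-phase electronic energy. Both geometries and energies come from OrbMol v2, which is a neural network potential. The potential imitates ωB97M-V with def2-TZVPD. Every electronic energy includes a correction from a small network taught on related steps at the potential's target DFT level. This step has a 25.0 kcal/mol barrier. Where does it finish? The step comes with an energy of reaction of 1.9 kcal/mol, between the path's two minima, with the products still together as one complex. Just one starting conformer and arrangement of the partners was followed. Zero-point energy is missing from the electronic energies, while a hydrogen moves in this step.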